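Let us put the step on the board: `c1ccc(/C=C/C(C)=C/Cl)c2c1[nH]cc2[CH:1]=[O:5].[C:2]1([N:11]2[C@@H](CCC2)[C:9]([OH:7])=O)=[CH:3]COCC1>>O=[C:9]([C@@H]1CCC/[N+:11]1=[C:2]1\[C@H:3]([C@@H:1]([OH:5])c2c[nH]c3c2c(/C=C/C(C)=C/Cl)ccc3)COCC1)[O-:7]`. In kind, the step is an addition of a proline enamine to an aldehyde.

The forecaster judged the aldehyde a poor electrophile. It reasoned that the indole ring nitrogen would push electron density into the carbonyl, and it expected C1 to be less electrophilic for that. The forecaster argued that attack would also cost this conjugation. It thought that the ring oxygen of the enamine would make C3 a little less nucleophilic. The forecaster concluded that these effects would raise the barrier. It assumed that the ordered cyclic arrangement would cost energy as well. The forecaster reasoned that C3 would bond to C1 with the acid delivering H7 to O5, and it expected no free alkoxide to develop. The forecaster reasoned that charge separation would be poorly stabilised, so the proton should be largely transferred before the carbon-carbon bond is fully made. It expected O5 to become strongly basic on gaining alkoxide character, and it pictured H7 sitting close to O5 in the transition structure.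

Now let us read the board ourselves. In the substrate C1 is the aldehyde carbon and O5 its oxygen. In the pyranone proline enamine N11 is bonded to C2, C2 is double-bonded to C3, and the carboxylic acid carries H7 on O7, with C9 as its carbon. That enamine's oxygen-bearing ring has six members. Two bonds form, C1-C3 and O5-H7, and one breaks, H7-O7. The product as drawn has a single bond between C2 and C3 and a double bond between C2 and N11, with a positive formal charge on N11 and a negative formal charge on O7. O5 carries the former H7 as a hydroxyl group there, and C1 and C3 are joined by a single bond.

Now to the calculation. The neural network potential OrbMol v2 supplied the structures and energies. A word on the convention: numbers mean gas-phase free energy (298 K, 1 atm, low modes after Grimme), counted from the two partners' complex, except where stated.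

How high is the step? This step has a 17.4 kcal/mol barrier. The blind forecast of 16.0 kcal/mol for the barrier ended up 1.4 kcal/mol too low. The step also has a reaction energy that comes to 8.5 kcal/mol between the two end minima. The path started from a single starting conformer.

Next the bonds: GFN2-xTB supplied the bond orders, of Wiberg's kind. At the transition state we read a C1-C3 bond order of 0.46 at the saddle point and an O5-H7 bond order of 0.27, beside an H7-O7 bond order of 0.57. On the enamine side we have a C2-C3 bond order of 1.30 and an N11-C2 bond order of 1.40. Around the carbonyl and the carboxyl group we have a C1-O5 bond order of 1.35 and an O7-C9 bond order of 1.27.

Now the lengths. The saddle point has C1-C3 at 1.94 Å at the saddle, and the forecast of 1.90 Å for C1-C3 came out 0.04 Å too short. In the product the same two atoms give C1-C3 at 1.58 Å at the end of the path. On the acid side the reactant has H7-O7 at 0.99 Å at the start of the path, and the saddle point has H7-O7 of length 1.10 Å at the transition state. For the new bond to H7, the product has an O5-H7 distance of 0.99 Å in the path's last minimum. The saddle point has O5-H7 measuring 1.35 Å in the transition structure. The guess of 1.15 Å for O5-H7 ended up 0.20 Å too short. The potential imitates ωB97M-V in def2-TZVPD. The energy of the saddle point was lowered by three tenths of a kcal/mol, a correction fitted to DFT on similar steps.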